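`CN(C)[C:1]([O:3][CH2:8][C:6](F)=[CH2:9])=[S:2]`

A dimethylamino group sits on C1, and a fluorine sits on C6, the middle carbon of the three-carbon chain C8, C6, C9, in this drawing of the step: `CN(C)[C:1]([O:3][CH2:8][C:6](F)=[CH2:9])=[S:2]>>CN(C)[C:1](=[O:3])[S:2][CH2:9][C:6](F)=[CH2:8]`. As drawn, from left to right, this step is a concerted [3,3] rearrangement of an O-allylic thiono compound to the S-allylic thiolo compound.

Take the left-hand molecule atom by atom. C1 is the central carbon of the thiono unit: it holds the nitrogen of the dimethylamino group, with its two methyl groups, and it has a double bond to S2 and a single bond to O3. O3 carries the methylene carbon C8. C8 is joined to C6, and C6 holds the fluorine and a double bond to the terminal methylene carbon C9. The fluorine therefore stands on the carbon between the two methylene ends, and C8 and C9 each carry two hydrogens and no other group. S2 is bonded to C1 alone on this side of the arrow.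

Now the right-hand molecule. C1 still holds the dimethylamino nitrogen, but it has a double bond to O3 and a single bond to S2. S2 carries C9, which is now the saturated methylene carbon of the chain. C6 still holds its fluorine, and its double bond now runs to C8, the new terminal methylene carbon. O3 is bonded to C1 alone on this side.

Comparing the two drawings gives the changes. One new bond forms, S2-C9, and one bond breaks, O3-C8. In the same step C1-O3 rises to a double bond, S2-C1 drops to a single bond, C8-C6 rises to a double bond, and C6-C9 drops to a single bond. The fluorine stays on C6 and the dimethylamino group stays on C1 from one side of the arrow to the other, and the bonds that hold them are outside the list of bonds that form or break. The reacting atoms are S2, C1, O3, C8, C6 and C9. At the saddle point they form a ring of six atoms in the chair shape, lying roughly as in the chair form of cyclohexane.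

Energies are electronic, at B3LYP-D3(BJ)/def2-SVP in the gas phase, counted from the minimum at the reactant end of the path; how far a bond has come means the share made of its change in Wiberg bond order between the path's two ends. The step has a barrier of 31.0 kcal/mol and a reaction energy of -12.5 kcal/mol. The saddle point in numbers: S2-C9 2.57 Å (bond order 0.31) and O3-C8 1.88 Å (bond order 0.44). There the two forming and breaking bonds have come 41% of their way on the mean; in its class, 205 steps computed alike, the median is 42% and eight of ten lie between 40% and 44%: this step lies at the lower edge of that span, within a point of its end. Of these steps the half with a reaction energy of -11.7 kcal/mol or under has its saddle points at a median of 41%, the other half at 43%: 2 points apart, the more downhill half the less far along, but step by step the tie is weak (a correlation of +0.47 between reaction energy and progress; under +0.50): in this class the two halves do not part clearly; this step is of the more downhill half. Beside two other classes computed alike, from the most downhill on, each with its median reaction energy and the median of how far the bonds have come at its saddle points: 54 steps of the kind a [2+2] cycloaddition of a ketene with an alkyne to a cyclobutenone: -40.7 kcal/mol, 36%; this step's own class, 205 steps: -11.7 kcal/mol, 42%; 47 steps of the kind an addition of a carboxylic acid to a carbodiimide over a ring of six, giving the O-acylisourea: -5.9 kcal/mol, 48%. In 0 of every 100 steps of this step's class the bond that stands in S2-C9's place is further along at the saddle point than the one in O3-C8's, in 77 the other way round; in 23 the two are level or no call can be made; in this step O3-C8 is the further along. Within 2 points of the median of this step's class: there lie eight of ten or more of its steps, and so much a next step of the class has to allow for.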